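In `C[C:4]([CH3:1])=[CH:3]/[CH:8]=[N:9]/c1cc(F)cc(F)c1>>C[C:4](=[CH2:1])/[CH:3]=[CH:8]\[NH:9]c1cc(F)cc(F)c1`, two methyl groups sit on C4, and the carbon of one of them, C1, carries H1. C4 is joined by a double bond to C3, which bears one hydrogen and a single bond to C8; C8 bears one hydrogen and a double bond to N9. N9 carries a six-membered phenyl ring with fluorine atoms at both meta positions. The step drawn here, read from left to right, is a [1,5] sigmatropic shift of hydrogen from a methyl group, cis to the imine carbon and facing the lone pair of nitrogen, to the nitrogen of a 1-azadiene, giving a dienamine. The H1-C1 bond breaks and the H1-N9 bond forms. In the same step C1-C4 rises to a double bond, C4-C3 drops to a single bond, C3-C8 rises to a double bond and C8-N9 drops to a single bond. The dienamine bears a methylene end at C1, and N9 now holds the former H1, C8 and the fluorinated phenyl ring. Counted from the reactant at its lowest located minimum: electronic energies, gas phase, geometries from B3LYP-D3(BJ)/def2-SVP throughout. From B3LYP-D3(BJ)/def2-SVP to B3LYP-D3(BJ)/def2-TZVP this step's barrier goes from 25.1 kcal/mol to 26.8 kcal/mol: by +1.7 kcal/mol. In its class the 193 steps computed alike have a median move of +1.8 kcal/mol; eight of ten moves range from +1.5 kcal/mol to +2.7 kcal/mol: this step lies inside that span. What carries over to a next step computed alike is the barrier at B3LYP-D3(BJ)/def2-SVP plus the class's median, with an allowance of 0.9 kcal/mol, as an estimate of the barrier at B3LYP-D3(BJ)/def2-TZVP: in eight of ten cases or more a counted step stayed within the allowance. Left as it stands, this step's 25.1 kcal/mol at B3LYP-D3(BJ)/def2-SVP lies 1.7 kcal/mol from its barrier at B3LYP-D3(BJ)/def2-TZVP; the sum comes to 26.9 kcal/mol with the median, 0.1 kcal/mol away: within the allowance. This step is itself among the 193 steps counted.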